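`COC(=O)[CH:3]=[N+:8]=[N-:5].CCS(=O)(=O)[C:7]#[N:4]`

The ring of reacting atoms at the saddle point has five members, C3, N8, N5, N4 and C7, and they come from the two molecules of this reaction: `COC(=O)[CH:3]=[N+:8]=[N-:5].CCS(=O)(=O)[C:7]#[N:4]>>CCS(=O)(=O)[C:7]1=[N:4][N:5]=[N:8][C@@H:3]1C(=O)OC`. As drawn, from left to right, this step is a 1,3-dipolar cycloaddition of a diazo compound to a nitrile.

The diazo compound, `COC(=O)[CH:3]=[N+:8]=[N-:5]`, is methyl diazoacetate. Its reacting chain runs C3, N8, N5: C3 is joined to N8 by a double bond and N8 to N5 by a double bond as drawn, with a formal positive charge on N8 and a formal negative charge on N5. Besides N8, C3 carries one hydrogen and the methyl ester group, attached through the carbonyl carbon. The nitrile, `CCS(=O)(=O)[C:7]#[N:4]`, is ethanesulfonyl cyanide. C7 is joined to N4 by a triple bond and to the sulfur of the ethylsulfonyl group, and N4 carries nothing else. Two bonds form, and each of them joins the two molecules: the new bond C3-C7 links the substituted carbon of the diazo compound to the nitrile carbon, and the new bond N5-N4 links the end nitrogen of the diazo group to the nitrile nitrogen. C3-N8 drops to a single bond. C7-N4 drops to a double bond. The product holds a new five-membered ring with three nitrogens in a row, and it carries no formal charges. C3 now bears four single bonds, to N8, C7, its hydrogen and the ester carbon, and it is a stereocentre, drawn in one configuration. C7 now bears the ethylsulfonyl group, the new bond to C3 and the double bond to N4.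

In this class two molecules meet at the saddle point; level, geometries and harmonic frequencies: B3LYP-D3(BJ)/def2-SVP; ideal gases, 298.15 K, 1 atm each; barriers count from the separated molecules. The Gibbs free energy of activation is the electronic barrier plus the changes in zero-point energy and thermal enthalpy, plus the entropy term, which is minus the temperature times the change in entropy. This reaction's barrier: 3.6 kcal/mol in electronic energy, 18.1 kcal/mol in free energy; the correction is +14.5 kcal/mol. By itself the entropy term is +13.8 kcal/mol: two molecules that moved freely are one unit at the saddle point, and that motion is now vibration. 47 reactions of the class are counted: their median correction is +13.9 kcal/mol, and four of five run from +12.7 kcal/mol to +14.6 kcal/mol; here it lies inside that range. What to try on a further reaction of the class: add 13.9 kcal/mol, allow a margin of 1.2 kcal/mol; at least four cases in five stayed inside that. Here: 17.5 kcal/mol by the sum, 18.1 kcal/mol by the calculation: 0.6 kcal/mol apart, inside the margin.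

How often such an estimate holds was counted on some computed cases of the class; for further cases it may hold less often.

B3LYP-D3(BJ)/def2-SVP puts this step's electronic barrier too low: on the same geometries ωB97M-V/def2-TZVP gives 12.0 kcal/mol.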